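`CO[c:5]1[cH:1][cH:4]o[cH:2]1.O=C[CH:7]=[CH2:3]`

Six atoms make up the ring in which the bonds change: C4, C1, C5 and C2 from the furan ring of `CO[c:5]1[cH:1][cH:4]o[cH:2]1`, and C7 and C3 from the alkene. The furan partner is the same in all four members, with its methoxy group on C5. What has to be settled at the outset is what happens in that ring as drawn. Two bonds form, C4-C7 and C2-C3, and they tie the ends of the four-carbon stretch to the two alkene carbons. C7-C3 drops to a single bond. C4-C1 and C5-C2 each drop to a single bond as well, and C1-C5 rises to a double bond. The ring oxygen keeps its place between C4 and C2, and in the product it bridges those two carbons. For the formyl member the step is `CO[c:5]1[cH:1][cH:4]o[cH:2]1.O=C[CH:7]=[CH2:3]>>CO[C:5]1=[CH:1][C@H:4]2O[C@@H:2]1[CH2:3][C@@H:7]2C=O`.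

What, then, differs between the members? The group on C7, and nothing else. The alkene is `[CH2:3]=[CH:7]C=O` in the formyl member, `[CH2:3]=[CH:7]C(N)=O` in the carbamoyl member, `[CH2:3]=[CH:7]C(=O)OC` in the methoxycarbonyl member and `[CH2:3]=[CH:7]C(=O)NC` in the methylcarbamoyl member. Every one of these groups joins C7 through a carbonyl carbon. The variation sits one bond outside the reacting ring, on an atom of the new bond C4-C7, while C3 stays a plain methylene end throughout. The members sort by the atom that the carbonyl carbon holds besides its oxygen and C7: hydrogen in the formyl member, nitrogen in the carbamoyl and methylcarbamoyl members, oxygen in the methoxycarbonyl member. The methylcarbamoyl group carries one methyl group on that nitrogen, and the methoxycarbonyl group carries one on its oxygen.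

A drawing settles which bonds change. It gives no height for the climb, no distance at the transition state and no charge. Each of those needs a number, and a number needs its terms. Here, what follows is electronic energy at ωB97M-V/def2-TZVP on geometries from B3LYP-D3(BJ)/def2-SVP in the gas phase wherever nothing else is named, with each barrier counted from the separated molecules. The members are compared by their exo transition states, and the endo ones are left out.

How high is the climb in each member? Set side by side, the barrier in electronic energy above the separated molecules at ωB97M-V/def2-TZVP//B3LYP-D3(BJ)/def2-SVP in the gas phase for the formyl member, 15.5 kcal/mol, is lower than that for the carbamoyl member, 16.6 kcal/mol. For the two groups that hold a methyl group, the barrier in electronic energy above the separated molecules at ωB97M-V/def2-TZVP//B3LYP-D3(BJ)/def2-SVP in the gas phase for the methoxycarbonyl member, 15.7 kcal/mol, is lower than that for the methylcarbamoyl member, 17.3 kcal/mol. Across all four members the calculation has a range of 1.8 kcal/mol between the lowest and the highest value of the barrier in electronic energy above the separated molecules at ωB97M-V/def2-TZVP//B3LYP-D3(BJ)/def2-SVP in the gas phase in the series.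

A barrier by itself names no companion, and a careful reader takes the candidates one at a time. Does the reaction energy go along with the barrier here? In rising order of the reaction energy in electronic energy between the separate, relaxed molecules of the two sides at ωB97M-V/def2-TZVP//B3LYP-D3(BJ)/def2-SVP in the gas phase: the carbamoyl member, -22.6 kcal/mol, and the methylcarbamoyl member, -22.5 kcal/mol, about the same; the methoxycarbonyl member, -20.1 kcal/mol; the formyl member, -18.7 kcal/mol. Among the four members, in every pair that differs in both, the lower barrier in electronic energy above the separated molecules at ωB97M-V/def2-TZVP//B3LYP-D3(BJ)/def2-SVP in the gas phase goes with the higher reaction energy between the separate, relaxed molecules of the two sides.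

Now the transition state itself. Two new bonds are forming there, and both distances have to be known. Are the two equal within a member? In rising order of the length of C2-C3 at the transition state: the formyl member, 1.93 Å; the methoxycarbonyl member, 1.97 Å, and the carbamoyl member, 1.99 Å, and the methylcarbamoyl member, 1.99 Å, about the same. In rising order of the length of C4-C7 at the transition state: the methylcarbamoyl member, 2.34 Å, and the carbamoyl member, 2.35 Å, about the same; the methoxycarbonyl member, 2.40 Å; the formyl member, 2.55 Å. Among the four members, in every pair that differs in both, the lower barrier in electronic energy above the separated molecules at ωB97M-V/def2-TZVP//B3LYP-D3(BJ)/def2-SVP in the gas phase goes with the longer C4-C7 distance at the transition state.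

Next comes bond order. By bond order is meant the Wiberg bond order in the IAO basis, by charge the IAO charge, at B3LYP-D3(BJ)/def2-SVP. How far has each new bond come at the transition state? In rising order of the share of its change in bond order that C4-C7 has made at the transition state: the formyl member, 23%; the methoxycarbonyl member, 30%, and the carbamoyl member, 32%, and the methylcarbamoyl member, 33%, about the same. That leaves the partner bond, member by member. At the transition state of the formyl member, C4-C7 is less advanced than C2-C3, and C2-C3 stands at 55% of its change in bond order at the transition state of the formyl member. Turning to the carbamoyl member, at the transition state of the carbamoyl member, C4-C7 is less advanced than C2-C3, and C2-C3 stands at 52% of its change in bond order at the transition state of the carbamoyl member. At the transition state of the methoxycarbonyl member, C2-C3 is further along than C4-C7, and C2-C3 stands at 54% of its change in bond order at the transition state of the methoxycarbonyl member. C2-C3 is further along than C4-C7 at the transition state of the methylcarbamoyl member, and C2-C3 stands at 52% of its change in bond order at the transition state of the methylcarbamoyl member.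

Where on the path, then, does each transition state stand? The transition state of the formyl member is early, and the transition state of the methoxycarbonyl member is central. Of the two members with nitrogen in the group, the transition state of the carbamoyl member is central, and the transition state of the methylcarbamoyl member is central.

One question remains: what charge do the two atoms of the new bond next to the group hold? The computed structures carry a charge of 0.09 e on C4 at the transition state of the formyl member and a charge of 0.08 e on C4 at the transition state of the carbamoyl member. Beside these stand a charge of 0.08 e on C4 at the transition state of the methoxycarbonyl member and a charge of 0.07 e on C4 at the transition state of the methylcarbamoyl member. And on the carbon that bears the group itself? The calculation places a charge of -0.26 e on C7 at the transition state of the formyl member and a charge of -0.25 e on C7 at the transition state of the carbamoyl member, then a charge of -0.25 e on C7 at the transition state of the methoxycarbonyl member and a charge of -0.25 e on C7 at the transition state of the methylcarbamoyl member.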